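For the reaction `COC(=O)[CH:4]=[N+:1]=[N-:2].c1coc([C:3]#[N:5])n1>>COC(=O)[C@@H:4]1[N:1]=[N:2][N:5]=[C:3]1c1ncco1`, which bonds change between the labelled atoms, what stands on each reacting atom, and what does the calculation give for the barrier?

As drawn, from left to right, this step is a 1,3-dipolar cycloaddition of a diazo compound to a nitrile.

Two bonds have to be made, C4-C3 and N2-N5, and no bond is broken outright. C4-C3 forms between the substituted carbon of the diazo compound and the cyano carbon of the nitrile. N2-N5 forms between the terminal nitrogen of the diazo group and the nitrogen of the cyano group. C4-N1 drops to a single bond, from the double bond drawn in the diazo compound. C3-N5 drops to a double bond, from the triple bond drawn in the nitrile. N1-N2 is drawn as a double bond on both sides of the arrow.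

The diazo compound is a methyl ester. C4 bears one hydrogen, the carbonyl carbon of the ester group and N1. N1 carries the formal positive charge and is bonded to C4 and N2. N2 carries the formal negative charge and is the end of the chain, bonded to N1 alone.

The nitrile is an oxazole with a cyano group. Its five-membered ring holds three carbons, one oxygen and one nitrogen. C3 is bonded to the ring carbon that lies between the ring oxygen and the ring nitrogen, and N5 is the end of the cyano group, bonded to C3 alone.

The product holds a new five-membered ring made of C4, N1, N2, N5 and C3, and N1 and N2 have lost their formal charges. C4 now bears its hydrogen, the ester group, N1 and C3, and it is drawn as a stereocentre. C3 now bears the oxazole ring, C4 and N5.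

Counted from the separated molecules; in this class two molecules meet at the saddle point; all at B3LYP-D3(BJ)/def2-SVP, geometries and harmonic frequencies too, as ideal gases at 298.15 K and 1 atm each. From electronic to Gibbs free energy a barrier adds three changes: zero-point energy, thermal enthalpy, and entropy times minus the temperature. This reaction's barrier: 17.7 kcal/mol in electronic energy, 31.0 kcal/mol in free energy; the correction is +13.3 kcal/mol. By itself the entropy term is +12.8 kcal/mol: two molecules that moved freely are one unit at the saddle point, and that motion is now vibration. Over 47 counted reactions of the class: a median of +13.9 kcal/mol, +12.7 kcal/mol to +14.6 kcal/mol for four in five; here it lies inside that range. Adding 13.9 kcal/mol to the electronic barrier of each of these reactions gave the one in free energy to within 1.2 kcal/mol in at least four cases in five: the margin to keep. For this reaction the sum is 31.6 kcal/mol, the computed barrier 31.0 kcal/mol: a gap of 0.6 kcal/mol, inside the margin.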